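B: In `C[Si-:5](C)[S@H+:3]CC1CC1>>C[SiH:5](C)[S:3]CC1CC1`, where does the moving hydrogen stand at the transition state, and what does the crossing cost?

A: As drawn, from left to right, this step is a shift of a hydrogen from sulfur to silicon in the Lewis adduct of a silylene with a single thiol molecule, the second half of the insertion into the S-H bond, computed in the gas phase.

B: Start with the drawing. What sits on the reacting atoms?

A: H3 sits on S3, which bears a positive formal charge. Si5 bears a negative formal charge and two methyl groups, and it is bonded to S3. The remaining substituent on S3 is a cyclopropylmethyl group.

B: Which bonds must form and break?

A: Si5-H3 forms and S3-H3 breaks.

B: Then the geometry. How long are those two bonds at the transition state?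

A: The optimised structure has Si5-H3 at 1.69 Å and S3-H3 at 1.61 Å at the transition state, along with a single imaginary frequency of 865i cm-1. For comparison, the ends of the path offer an S3-H3 distance of 1.35 Å at the reactant end of the path and an Si5-H3 distance of 1.49 Å at the product end of the path.

B: Distances alone leave the progress of each bond open. How far has each come?

A: Take the bond orders. By bond order is meant the Wiberg bond order in the IAO basis, by charge the IAO charge, at B3LYP-D3(BJ)/def2-SVP. The saddle point has a bond order of 0.50 for Si5-H3 at the transition state and a bond order of 0.45 for S3-H3. Si5-H3 has covered 56% of the way to its product bond order, and S3-H3 has covered 55% of the way to its product bond order. Si5-H3 and S3-H3 are about equally far along at the transition state.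

B: And the bond between Si5 and S3, drawn single on both sides?

A: The calculation assigns it a bond order of 0.69 for Si5-S3 at the transition state.

B: Where does this saddle point lie between reactant and product?

A: The transition state is central, and along the path the bonds change in one stage.

B: The drawing places opposite formal charges on silicon and sulfur. What do the computed charges on those atoms do as the hydrogen moves?

A: Si5 has a charge of 0.28 e on Si5 at the reactant end of the path, then a charge of 0.51 e on Si5 at the transition state. S3 has a charge of 0.15 e on S3 at the reactant end of the path, then a charge of -0.09 e on S3 at the transition state.

B: Now the cost. How high is the crossing?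

A: Unless the sentence names something else, read every energy as electronic energy at B3LYP-D3(BJ)/def2-TZVP on geometries from B3LYP-D3(BJ)/def2-SVP in the gas phase and every barrier as measured from the reactant at its lowest located minimum. In the calculation the crossing costs a barrier of 10.9 kcal/mol at B3LYP-D3(BJ)/def2-TZVP//B3LYP-D3(BJ)/def2-SVP in the gas phase, in electronic energy, above the reactant at its lowest located minimum.

B: And where does the step end, once the hydrogen sits on silicon in `C[SiH](C)SCC1CC1`?

A: The calculation places that end at a reaction energy of -53.4 kcal/mol at B3LYP-D3(BJ)/def2-TZVP//B3LYP-D3(BJ)/def2-SVP in the gas phase, in electronic energy, between the reactant and the product, each at its lowest located minimum.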